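Every bond stays put on both sides of this step: the pyrimidine with its methyl group and its anilino arm, the ether link, the bridged bicycle, and the carbamate sitting on the bridge nitrogen. Here is the molecule: `[C:2]1(C)(CC1)[O:3][C:1](=[O:5])[N:6]1[C@@H:4]2C[C@@H](Oc3ncnc(c3C)Nc3ccc(cc3F)S(=O)(=O)C)C[C@H:7]1COC2`. Both geometries and energies rest on OrbMol v2, which is a neural network potential.

Start at N6, the bridge nitrogen, which carries C4, C7 and the carbonyl carbon C1. The step is a rotation about the carbon-nitrogen bond of a carbamate. C1 holds the carbonyl oxygen O5 and the ester oxygen O3, and O3 leads to C2, a cyclopropane carbon with a methyl group on it. C4 and C7 are the bridgeheads, and each belongs to both rings: the ring with the ether oxygen and the ring with the carbon that bears the pyrimidinyl ether. Each bridgehead has a methylene on either ring path. Before the turn C4 stands on the side of O5, and after the turn C7 does.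

The drawing leaves some questions open. How far does C1-N6 stretch on the way over? Does N6 stay flat or pucker? Where do the bridgeheads go while the carbonyl swings? Does C1-O3 respond, and does the tail twist? What does the crossing cost?

Take the axis first. C1-N6 is 1.36 Å before the turn, 1.42 Å at the transition state and 1.36 Å after the turn. Then the nitrogen. At the saddle point the angle sum at N6 comes to about 340°; it is 354° before the turn and 354° after the turn. Now the dihedrals, read from each bridgehead in turn. At the saddle point the dihedral angle O5-C1-N6-C7 comes to 64°; it is about 165° before the turn and about -10° after the turn. The torsion angle O5-C1-N6-C4 runs from about 15° before the turn to -64° in the transition state and to about -165° after the turn. At the saddle point both groups on N6 lean toward O5, one on each face of the carbonyl plane. Then the far side of C1. C1-O3 is 1.34 Å at the saddle, against 1.35 Å before the turn and 1.36 Å after the turn. The twist about C1-O3 (zero when flat) keeps the value about 0° from start to end.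

On to the energies. Values are gas-phase electronic energy, measured from the starting minimum, unless noted. The climb passes through a saddle point 15.5 kcal/mol above the start in electronic energy, and the same crossing costs 16.0 kcal/mol as the free energy of activation at 298 K (low modes after Grimme). The path was traced from one initial conformer. The end minus the start comes to 0.0 kcal/mol in electronic energy, and the two count as level. The carbonyl can swing past N6 in either sense. Only one of the two paths over the top was computed. The free energy of the step at 298 K comes to 0.0 kcal/mol. The potential approximates ωB97M-V/def2-TZVPD.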